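`COC(=O)[N-:5][N+:2](C)=[CH2:3].C[C:9]#[C:7]CC#N`

Two molecules, and the first thing I check is what hangs on the atoms that have to react. In the left-hand molecule, N5 carries a negative formal charge and a methoxycarbonyl group. Its neighbour N2 carries a positive formal charge and a methyl group, and it is double-bonded to C3, a bare methylene end. In the alkyne, the triple bond runs between C7 and C9. C9 carries a methyl group, and C7 carries a cyanomethyl group. That cyano group has a triple bond of its own, and it is drawn the same on both sides.

The reaction as drawn is `COC(=O)[N-:5][N+:2](C)=[CH2:3].C[C:9]#[C:7]CC#N>>COC(=O)[N:5]1[N:2](C)[CH2:3][C:9](C)=[C:7]1CC#N`.

The step drawn here, read from left to right, is a 1,3-dipolar cycloaddition of an azomethine imine to an alkyne.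

Two bonds form: C3-C9 and N5-C7. In the drawing, C3-N2 drops to a single bond, and the triple bond C9-C7 becomes a double bond. The drawn product holds a five-membered ring of two nitrogens and three carbons, and the two formal charges of the left-hand molecule are gone. N5 keeps its methoxycarbonyl group, and N2 keeps its methyl group.

From here on, energies are given in electronic energy at B3LYP-D3(BJ)/def2-SVP in the gas phase and a barrier is counted from the complex of the two partners, unless something else is named. Throughout, the bond orders are of Wiberg's kind, in the IAO basis.

The atoms to watch are C3 and C9, and N5 and C7. On the computed path, 2% of the way along the stretch of the path in which the bonds change, the electronic energy at B3LYP-D3(BJ)/def2-SVP in the gas phase lies 5.9 kcal/mol above the complex of the two partners; C3-C9 measures 2.72 Å (bond order 0.06), N5-C7 measures 2.59 Å (0.06).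

Where does the transition state lie on this stretch? 34% of the stretch of the path in which the bonds change lies before the transition state.

How high is it? The climb comes out as a barrier that comes to 11.5 kcal/mol above the complex of the two partners, in electronic energy at B3LYP-D3(BJ)/def2-SVP in the gas phase. Beside it the calculation places a barrier that comes to 14.0 kcal/mol above the complex of the two partners, in electronic energy at ωB97M-V/def2-TZVP//B3LYP-D3(BJ)/def2-SVP in the gas phase.

How far have the two forming bonds come at that transition state? The two forming bonds have made 25% of their change in bond order at the transition state, on average: by that measure (under 40% early, over 60% late) it is early; where it lies on the way, in per cent of the stretch, is another measure.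

The path has a single stage.

Back to C3-C9 and N5-C7. In the calculation, 74% of the way along the stretch of the path in which the bonds change, the electronic energy at B3LYP-D3(BJ)/def2-SVP in the gas phase lies 15.0 kcal/mol below the complex of the two partners; C3-C9 measures 1.66 Å (bond order 0.87), N5-C7 measures 1.89 Å (0.70).

From the point at 74% of that stretch the energy has 44.6 kcal/mol yet to fall to the minimum at the product end of the path. For the step as drawn, the calculation has a -59.6 kcal/mol reaction energy between the minima at the two ends of the path, in electronic energy at B3LYP-D3(BJ)/def2-SVP in the gas phase.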